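`[CH2:1]=[N+:5]=[N-:7].C[C:3]#[C:4]Cc1ccccc1`

The ring in which the bonds change has five atoms at the saddle point: C1, N5 and N7 of `C=[N+]=[N-]`, with C3 and C4 of `CC#CCc1ccccc1`. The step as drawn is `[CH2:1]=[N+:5]=[N-:7].C[C:3]#[C:4]Cc1ccccc1>>C[C:3]1=[C:4](Cc2ccccc2)[CH2:1][N:5]=[N:7]1`. As drawn, from left to right, this step is a 1,3-dipolar cycloaddition of a diazo compound to an alkyne.

What must change along this ring? On the left, C1 is the methylene carbon bonded to N5, and N7 is the terminal nitrogen. In the alkyne, C3 carries the methyl group and C4 carries the benzyl group. Two bonds form: C1-C4 and N7-C3. C1-N5 drops to a single bond. C4-C3 is drawn as a triple bond on the left and as a double bond on the right.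

Where do the structures of this step come from? The saddle point and the minima on both sides were optimised at B3LYP-D3(BJ)/def2-SVP, and every other level in this account is a single point on those geometries. That leaves three open questions. What does each of the other levels do to the barrier? What barrier stands at each level? What reaction energy goes with each? The level is B3LYP-D3(BJ)/def2-SVP in the gas phase, the energies are given in electronic energy and a barrier is counted from the separated molecules, unless something else is named.

What happens on the move to B3LYP/6-31G(d)? Set against B3LYP-D3(BJ)/def2-SVP, B3LYP/6-31G(d)//B3LYP-D3(BJ)/def2-SVP raises the barrier, counted from the separated molecules, by 5.1 kcal/mol; both barriers are in electronic energy in the gas phase.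

The level B3LYP-D3(BJ)/6-31G(d) keeps that basis set. What shift comes with it? Set against B3LYP-D3(BJ)/def2-SVP, B3LYP-D3(BJ)/6-31G(d)//B3LYP-D3(BJ)/def2-SVP lowers the barrier, counted from the separated molecules, by 2.0 kcal/mol; both barriers are in electronic energy in the gas phase.

The name M06-2X/def2-TZVP brings another functional and another basis set. What does this level do? Set against B3LYP-D3(BJ)/def2-SVP, M06-2X/def2-TZVP//B3LYP-D3(BJ)/def2-SVP raises the barrier, counted from the separated molecules, by 5.4 kcal/mol; both barriers are in electronic energy in the gas phase.

Two levels remain, and they share one functional. The level PBE0-D3(BJ)/def2-SVP keeps the basis set of the geometry's own level. What does it do to the barrier? Set against B3LYP-D3(BJ)/def2-SVP, PBE0-D3(BJ)/def2-SVP//B3LYP-D3(BJ)/def2-SVP moves the barrier, counted from the separated molecules, by 0.5 kcal/mol: the two values count as about the same; both barriers are in electronic energy in the gas phase.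

The last level keeps that functional and brings another basis set. What is its shift? Set against B3LYP-D3(BJ)/def2-SVP, PBE0-D3(BJ)/def2-TZVP//B3LYP-D3(BJ)/def2-SVP raises the barrier, counted from the separated molecules, by 1.3 kcal/mol; both barriers are in electronic energy in the gas phase.

With the shifts told, what are the barriers themselves? Keeping the structures of the saddle point and of the minima on both sides as B3LYP-D3(BJ)/def2-SVP gave them, the barrier in electronic energy above the separated molecules in the gas phase is 14.6 kcal/mol at B3LYP-D3(BJ)/def2-SVP, 19.7 kcal/mol at B3LYP/6-31G(d), 12.6 kcal/mol at B3LYP-D3(BJ)/6-31G(d), 20.0 kcal/mol at M06-2X/def2-TZVP, 14.1 kcal/mol at PBE0-D3(BJ)/def2-SVP and 15.9 kcal/mol at PBE0-D3(BJ)/def2-TZVP.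

Now the reaction energies, over the same levels and in the same order. The calculation gives a reaction energy of -54.5 kcal/mol between the separate, relaxed molecules of the two sides, in electronic energy at B3LYP-D3(BJ)/def2-SVP in the gas phase. Beside it stands a reaction energy of -52.3 kcal/mol between the separate, relaxed molecules of the two sides, in electronic energy at B3LYP/6-31G(d)//B3LYP-D3(BJ)/def2-SVP in the gas phase. Next comes a reaction energy of -59.0 kcal/mol between the separate, relaxed molecules of the two sides, in electronic energy at B3LYP-D3(BJ)/6-31G(d)//B3LYP-D3(BJ)/def2-SVP in the gas phase. The step then carries a reaction energy of -51.7 kcal/mol between the separate, relaxed molecules of the two sides, in electronic energy at M06-2X/def2-TZVP//B3LYP-D3(BJ)/def2-SVP in the gas phase. After that stands a reaction energy of -63.1 kcal/mol between the separate, relaxed molecules of the two sides, in electronic energy at PBE0-D3(BJ)/def2-SVP//B3LYP-D3(BJ)/def2-SVP in the gas phase. The list closes with a reaction energy of -60.1 kcal/mol between the separate, relaxed molecules of the two sides, in electronic energy at PBE0-D3(BJ)/def2-TZVP//B3LYP-D3(BJ)/def2-SVP in the gas phase.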